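`COC(=O)[C:9](C#N)=[N+:2]=[N-:7].C[C:4]#[C:3]Br`

The ring in which the bonds change has five atoms, C9, N2, N7, C3 and C4, and it stands on the right of the reaction as drawn: `COC(=O)[C:9](C#N)=[N+:2]=[N-:7].C[C:4]#[C:3]Br>>COC(=O)[C@:9]1(C#N)[N:2]=[N:7][C:3](Br)=[C:4]1C`. The step drawn here, read from left to right, is a 1,3-dipolar cycloaddition of a diazo compound to an alkyne.

On the left are two molecules. The diazo compound `COC(=O)[C:9](C#N)=[N+:2]=[N-:7]` holds a chain of three atoms, C9, N2 and N7, drawn with the double bonds C9-N2 and N2-N7, a formal positive charge on N2 and a formal negative charge on N7. Its carbon C9 bears a methyl ester group and a cyano group. The alkyne `C[C:4]#[C:3]Br` holds the triple bond C4-C3, with a methyl group on C4 and a bromine atom on C3. On the right stands one molecule, the cyclic product `COC(=O)[C@:9]1(C#N)[N:2]=[N:7][C:3](Br)=[C:4]1C`, which carries no formal charges. Two bonds form: C9-C4 joins the diazo carbon to the alkyne carbon that bears the methyl group, and N7-C3 joins the end nitrogen to the alkyne carbon that bears the bromine atom. No bond is drawn as breaking outright. C9-N2 drops to a single bond, and C4-C3 is drawn as a double bond on the product side. In the product C9 has four single bonds and is drawn as a stereocentre with one defined configuration.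

Throughout this class two molecules become one; geometries, harmonic frequencies and energies are all computed at B3LYP-D3(BJ)/def2-SVP in the gas phase; both reaction energies are differences between the separate, relaxed molecules of the two sides, product side less reactant side; 298.15 K, every species an ideal gas at 1 atm. This step's reaction energy is -43.1 kcal/mol in electronic energy and -27.4 kcal/mol in free energy: a correction of +15.7 kcal/mol. +13.7 kcal/mol is the entropy term by itself: two freely moving molecules have become one, which trades translation and rotation for vibration; the remaining +2.0 kcal/mol of the correction comes from zero-point energy and thermal enthalpy. Taking every class together, over 22,021 computed steps in which two molecules become one, none larger than 28 non-hydrogen atoms, the median correction is +18.1 kcal/mol, four in five from +16.1 kcal/mol to +19.7 kcal/mol; a step of an unknown class can go by this: add 18.1 kcal/mol to its electronic reaction energy, give or take 2.0 kcal/mol. That margin comes from the classes counted, most of them cycloadditions, and does not hold for every class: many steps that join two molecules add only about 15 kcal/mol. Narrowed to this class (479 counted steps) the median correction is +17.6 kcal/mol and four in five fall between +15.8 kcal/mol and +19.3 kcal/mol; the step told here stands under that range. The finer rule puts the reaction energy in free energy of a further step of the class at its electronic reaction energy plus 17.6 kcal/mol, margin 1.8 kcal/mol, that range's farthest reach from its median; it is the correction's spread that the margin measures: how accurate the reaction energy is at this level is another matter. For this step the count of molecules alone leads to -25.0 kcal/mol, the calculation to -27.4 kcal/mol: a gap of 2.4 kcal/mol, outside the count's margin of 2.0 kcal/mol. The class's rule on this step: -43.1 kcal/mol plus 17.6 kcal/mol gives -25.5 kcal/mol, 1.9 kcal/mol from the computed -27.4 kcal/mol, outside the class's margin of 1.8 kcal/mol; of the two the class's rule lands nearer.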